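Which bonds change in `C/[N:5]=[C:3](\C)[O:1][C:9](=O)c1cccc(Cl)c1>>C[N:5]([C:3](C)=[O:1])[C:9](=O)c1cccc(Cl)c1`, and what does the barrier of this step say for a next step of its kind? As drawn, from left to right, this step is a Mumm rearrangement.

N5-C9 has to be made and O1-C9 has to be broken. C3-O1 rises to a double bond and C3-N5 drops to a single bond. That makes one bond formed, one bond broken and two bonds changed in order, all among four atoms. In the reactant, C3 bears a methyl group, a double bond to N5 and a single bond to O1. N5 carries a methyl group of its own. As drawn, this methyl group stands on the same side of the C3-N5 double bond as the methyl group on C3, and O1 stands on the opposite side. O1 bridges C3 and C9. C9 is a carbonyl carbon: besides O1, it bears its own doubly bonded oxygen and a phenyl ring with a chlorine at a meta position. That oxygen and that ring stay on C9 in the product, and neither of them appears among the bonds that change. N5 and O1 are both attached to C3, so C9 passes from one neighbour of C3 to the other. No hydrogen changes place, and the reactant and the product are isomers. What is new in the product is a nitrogen carrying two carbonyl carbons, C3 and C9, beside its methyl group. This is an imide, in which O1 is the carbonyl oxygen on C3 and C3 belongs to an acetyl group.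

On geometries from B3LYP-D3(BJ)/def2-SVP throughout: electronic energies in the gas phase, with barriers from the reactant at its lowest located minimum. The barrier of this step: 21.9 kcal/mol at B3LYP/def2-SVP; 20.8 kcal/mol at B3LYP-D3(BJ)/def2-SVP; the move, -1.1 kcal/mol. In its class, 52 steps computed alike, the same change comes to -0.9 kcal/mol in the median and to between -1.8 kcal/mol and +0.3 kcal/mol in eight of ten: this step lies inside that span. Add the class's median to a barrier at B3LYP/def2-SVP: in eight of ten or more of these steps the sum lay within 1.2 kcal/mol of the barrier at B3LYP-D3(BJ)/def2-SVP; on a next step of the class allow for as much. For this step too the sum came within the allowance: 21.0 kcal/mol, 0.2 kcal/mol from its barrier at B3LYP-D3(BJ)/def2-SVP; taken as it is, the barrier at B3LYP/def2-SVP misses that at B3LYP-D3(BJ)/def2-SVP by 1.1 kcal/mol; this step is one of the 52 steps counted.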